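`C[N:1]=[CH2:8].C[CH2:5][CH2:4]N`

Six atoms make up the ring in which everything happens at the saddle point: N1 and C8 of the imine, C4 and C5 of the amine, and the two hydrogens H4 and H5 that pass between them. The whole step is `C[N:1]=[CH2:8].C[CH2:5][CH2:4]N>>C/[CH:5]=[CH:4]\N.C[NH:1][CH3:8]`. The imine `C=NC` takes up two hydrogens and leaves as `CNC`. The amine `CCCN` gives them up and leaves as `C/C=C\N`.

Read bond by bond, the drawing is simple. H4 sits on C4, the carbon that carries the amino group, and H4-C4 breaks while N1-H4 forms. H5 sits on the neighbouring carbon C5, and H5-C5 breaks while C8-H5 forms. C4-C5 rises to a double bond. C8-N1 drops to a single bond. Two bonds form and two break, all in the same step, and one double bond is traded for another.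

To a synthetic chemist this is a transfer hydrogenation between two small molecules with nothing else present. The first thing to ask is what it costs to reach that ring. A barrier quoted for a step like this always belongs to some level of theory. How far does the number differ when the energy is taken again at another level? And what becomes of the reaction energy?

A word on conventions comes before any number: barriers are counted from the separated molecules; unless something else is named they are given in electronic energy, in the gas phase, at B3LYP-D3(BJ)/def2-SVP. The saddle point and the minima on both sides were optimised at that level, and each of the other levels is a single-point energy on those structures.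

The shifts come ahead of the barriers. Set against B3LYP-D3(BJ)/def2-SVP, B3LYP/def2-SVP//B3LYP-D3(BJ)/def2-SVP raises the barrier, counted from the separated molecules, by 6.0 kcal/mol, both in electronic energy in the gas phase. Set against B3LYP-D3(BJ)/def2-SVP, M06-2X/def2-TZVP//B3LYP-D3(BJ)/def2-SVP raises the barrier, counted from the separated molecules, by 9.9 kcal/mol, both in electronic energy in the gas phase. Set against B3LYP-D3(BJ)/def2-SVP, ωB97M-V/def2-TZVP//B3LYP-D3(BJ)/def2-SVP raises the barrier, counted from the separated molecules, by 11.5 kcal/mol, both in electronic energy in the gas phase.

Now the barriers themselves, in the same order of levels. According to the calculation, the barrier in electronic energy above the separated molecules in the gas phase, always with the saddle point and the minima on both sides as optimised at B3LYP-D3(BJ)/def2-SVP, comes to 39.7 kcal/mol at B3LYP-D3(BJ)/def2-SVP, 45.7 kcal/mol at B3LYP/def2-SVP, 49.6 kcal/mol at M06-2X/def2-TZVP and 51.2 kcal/mol at ωB97M-V/def2-TZVP.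

That leaves the balance between the two sides of the equation, where one carbon-nitrogen double bond is exchanged for one carbon-carbon double bond. At the geometry's own level the calculation finds a reaction energy of -1.6 kcal/mol in electronic energy between the separate, relaxed molecules of the two sides at B3LYP-D3(BJ)/def2-SVP in the gas phase. The next level has a reaction energy of -1.8 kcal/mol in electronic energy between the separate, relaxed molecules of the two sides at B3LYP/def2-SVP//B3LYP-D3(BJ)/def2-SVP in the gas phase. Then comes a reaction energy of -0.8 kcal/mol in electronic energy between the separate, relaxed molecules of the two sides at M06-2X/def2-TZVP//B3LYP-D3(BJ)/def2-SVP in the gas phase. The list closes with a reaction energy of 0.0 kcal/mol in electronic energy between the separate, relaxed molecules of the two sides at ωB97M-V/def2-TZVP//B3LYP-D3(BJ)/def2-SVP in the gas phase.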